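Exam question: for the step `Fc1cc2[c:1]([C:6](=[O:5])[O-:9])[n:3][o:2][c:7]2cc1F>>[O:5]=[C:6]=[O:9].Fc1cc([C:1]#[N:3])[c:7]([O-:2])cc1F`, which bonds change, in what order, and how high is the barrier?

C6-C1 and N3-O2 have to break. As drawn, from left to right, this step is a Kemp decarboxylation, in which a 1,2-benzisoxazole-3-carboxylate loses carbon dioxide as the N-O bond breaks, drawn as one step. The reactant has a five-membered ring fused to a benzene ring that bears two fluorine atoms. C1 in that ring carries the carboxylate group, whose carbon is C6, with O5 and O9 on it. C1 is also bonded to N3, N3 to O2, and O2 to C7 of the benzene ring. On the product side, C6 departs with O5 and O9 as carbon dioxide, C1 and N3 end as the cyano group, and O2 stays on C7. The formal negative charge stands on O9 on the left and on O2 on the right.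

For what follows, charges are IAO charges and bond orders are Wiberg bond orders in the IAO basis, at B3LYP-D3(BJ)/ma-def2-SVP (with p functions on hydrogen). Do the two breaks run through one stage or two, and which comes first? Along the path the bonds change in one stage, and along the path N3-O2 changes before C6-C1.

How long are the two bonds at the saddle point? The calculation starts from C6-C1 at 1.53 Å at the reactant end of the path and N3-O2 at 1.40 Å. The optimised saddle point has 1.80 Å for C6-C1 and 2.09 Å for N3-O2 at the transition state.

How far has each bond come? The bond order of N3-O2 at the transition state, 0.37, is smaller than that of C6-C1, 0.51. In terms of progress, C6-C1 has covered 45% of the way to its product bond order at the transition state, while N3-O2 has covered 66% of the way to its product bond order. Where between reactant and product does this point lie? The two breaking bonds have made 55% of their change in bond order on average, and the saddle point is central.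

What about the bonds that the products draw as multiple bonds? The same structure has a bond order of 2.13 for C1-N3 at the transition state and a bond order of 1.66 for O9-C6.

What happens on O2, the atom that ends up with the negative charge? The calculation places a charge of -0.20 e on O2 at the reactant end of the path and a charge of -0.50 e on O2 at the transition state.

How high is the step, and where does it end? Unless something else is named, an energy here is an electronic energy at ωB97M-V/def2-TZVP on geometries from B3LYP-D3(BJ)/ma-def2-SVP (with p functions on hydrogen) in a conductor-like polarizable continuum model of acetonitrile and a barrier is counted from the reactant at its lowest located minimum; the geometries were optimised in that medium too. The climb comes out as a barrier of 27.8 kcal/mol above the reactant at its lowest located minimum, in electronic energy at ωB97M-V/def2-TZVP//B3LYP-D3(BJ)/ma-def2-SVP (with p functions on hydrogen) in a conductor-like polarizable continuum model of acetonitrile. The step ends with a reaction energy that comes to -24.0 kcal/mol between the separate, relaxed molecules of the two sides, in electronic energy at ωB97M-V/def2-TZVP//B3LYP-D3(BJ)/ma-def2-SVP (with p functions on hydrogen) in a conductor-like polarizable continuum model of acetonitrile.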